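In `CS(=O)(=O)[C:5]([CH:2]=[CH2:1])=[CH2:4].CC/[CH:6]=[N:9]/C>>CC[C@@H:6]1[CH2:1][CH:2]=[C:5](S(C)(=O)=O)[CH2:4][N:9]1C`, a methylsulfonyl group sits on C5, an inner carbon of the diene. C5 is bonded to the methylene end C4, and C2 links it to the other methylene end, C1. The imine carries an ethyl group on C6 and a methyl group on N9. As drawn, from left to right, this step is a hetero-Diels-Alder reaction of a diene with a heterodienophile. Two bonds form, C1-C6 and C4-N9. C2-C5 rises to a double bond, while C1-C2, C5-C4 and C6-N9 each drop to a single bond. The product carries a six-membered ring with one nitrogen.

The forecaster reasoned that the methylsulfonyl group would make the diene electron-poor. It reasoned that the imine would act as the electron-rich partner, but that an unactivated neutral imine would be a reluctant dienophile. The forecaster expected a barrier above that of a plain hydrocarbon cycloaddition. On the energy of the whole step, the forecaster reasoned that two pi bonds would be traded for two sigma bonds. The forecaster thought that a carbon-nitrogen double bond would give up less on saturation than a carbon-carbon one, and that eclipsing in the ring would cost some energy. The forecaster concluded that the step would run downhill, though by less than the bond count alone would suggest.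

Unless something else is named, barriers are counted from the separated molecules and given in electronic energy, in the gas phase, at ωB97M-V/def2-TZVP//B3LYP-D3(BJ)/def2-SVP. The calculation gives an 11.9 kcal/mol barrier in electronic energy above the separated molecules at ωB97M-V/def2-TZVP//B3LYP-D3(BJ)/def2-SVP in the gas phase. As to the height of the climb, the blind forecast of 25.0 kcal/mol for the barrier in electronic energy above the separated molecules at ωB97M-V/def2-TZVP//B3LYP-D3(BJ)/def2-SVP in the gas phase turned out 13.1 kcal/mol too high.

A second starting point is the complex of the two partners. That zero yields a 16.6 kcal/mol barrier in electronic energy above the complex of the two partners at ωB97M-V/def2-TZVP//B3LYP-D3(BJ)/def2-SVP in the gas phase. The distance between the two zeros can also be read on the level of the geometries. Counted from the complex of the two partners the barrier in electronic energy at B3LYP-D3(BJ)/def2-SVP in the gas phase is 7.6 kcal/mol higher than counted from the separated molecules. Keep basis-set superposition in mind: with a double-zeta basis, partners that sit close use each other's basis functions, so the complex and the saddle point both come out a few kcal/mol too low relative to the separated molecules.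

The method is the next thing to vary, on unchanged structures. Level after level on the same structures (the saddle point and the minima on both sides, from B3LYP-D3(BJ)/def2-SVP), the barrier in electronic energy above the separated molecules in the gas phase reads 7.2 kcal/mol at B3LYP-D3(BJ)/def2-SVP, 11.3 kcal/mol at B3LYP-D3(BJ)/6-31G(d), 10.7 kcal/mol at M06-2X/6-31G(d), 4.0 kcal/mol at PBE0-D3(BJ)/def2-SVP and 11.9 kcal/mol at ωB97M-V/def2-TZVP. Measured against the level of the geometries, from B3LYP-D3(BJ)/def2-SVP to B3LYP-D3(BJ)/6-31G(d)//B3LYP-D3(BJ)/def2-SVP the barrier, counted from the separated molecules, rises by 4.1 kcal/mol; both barriers are in electronic energy in the gas phase. Next, from B3LYP-D3(BJ)/def2-SVP to M06-2X/6-31G(d)//B3LYP-D3(BJ)/def2-SVP the barrier, counted from the separated molecules, rises by 3.5 kcal/mol; both barriers are in electronic energy in the gas phase. Finally, from B3LYP-D3(BJ)/def2-SVP to PBE0-D3(BJ)/def2-SVP//B3LYP-D3(BJ)/def2-SVP the barrier, counted from the separated molecules, falls by 3.2 kcal/mol; both barriers are in electronic energy in the gas phase.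

There remains the place where the step leads. The path ends with a reaction energy that comes to -31.7 kcal/mol in electronic energy between the minima at the two ends of the path at ωB97M-V/def2-TZVP//B3LYP-D3(BJ)/def2-SVP in the gas phase. The same minima show a reaction energy that comes to -28.3 kcal/mol in electronic energy between the minima at the two ends of the path at B3LYP-D3(BJ)/def2-SVP in the gas phase. The reaction as a whole has a reaction energy that comes to -36.6 kcal/mol in electronic energy between the separate, relaxed molecules of the two sides at ωB97M-V/def2-TZVP//B3LYP-D3(BJ)/def2-SVP in the gas phase. The blind forecast of -30.0 kcal/mol for the reaction energy in electronic energy between the separate, relaxed molecules of the two sides at ωB97M-V/def2-TZVP//B3LYP-D3(BJ)/def2-SVP in the gas phase turned out 6.6 kcal/mol too high.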